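`COC(OC)/[C:2]([CH3:9])=[CH:7]/[C:6](C)=[O:8]`

The bond to be made is H9-O8 and the bond to be broken is H9-C9, in the reaction `COC(OC)/[C:2]([CH3:9])=[CH:7]/[C:6](C)=[O:8]>>COC(OC)[C:2](=[CH2:9])/[CH:7]=[C:6](/C)[OH:8]`. The step drawn here, read from left to right, is a [1,5] sigmatropic shift of hydrogen from a methyl group, cis to the carbonyl group, to the oxygen of an enone or enal, giving a dienol. The reactant is an enone. Its carbonyl carbon C6 bears O8 and a methyl group and is joined to C7, which bears one hydrogen and is double-bonded to C2. C2 carries two further carbon substituents: the methyl carbon C9, which holds H9 and two other hydrogens, and a carbon that bears two methoxy groups and one hydrogen. H9 starts on C9, and its destination is the carbonyl oxygen O8 at the other end of the chain C9, C2, C7, C6, O8. Along that chain, C9-C2 rises to a double bond, C2-C7 drops to a single bond, C7-C6 rises to a double bond, and C6-O8 drops to a single bond. In the product, C9 is a methylene end with two hydrogens, and O8 is a hydroxyl oxygen bearing H9 on C6. In the steps of this class one molecule passes through the saddle point; either barrier is a height above the reactant at its lowest located minimum; energies, harmonic frequencies and geometries are from B3LYP-D3(BJ)/def2-SVP, gas phase. A barrier with zero-point energy is the electronic barrier plus the change in the energy that vibrations retain at absolute zero. This step shows 27.7 kcal/mol as electronic barrier and 24.9 kcal/mol with zero-point energy, hence a correction of -2.8 kcal/mol. 225 steps counted for the class: a median correction of -2.6 kcal/mol, four in five between -2.8 kcal/mol and -2.5 kcal/mol; this step's correction lies at the lower end of that range. The rule to carry over: electronic barrier less 2.6 kcal/mol gives the barrier with zero-point energy, within 0.2 kcal/mol for at least four in five counted steps. The rule's answer for this step is 25.1 kcal/mol, the calculated barrier 24.9 kcal/mol; they part by 0.2 kcal/mol: inside the margin.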